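We begin with what the forecaster had in front of it: the drawn structures and the list of bonds that change. It could see no energy, no length and no charge from the calculation, so everything it offered came from the drawing alone. Let us put the same drawing on the board: `Fc1ccc([N:5]=[N+:9]=[N-:7])cc1.CS[C:1]#[C:4]C>>CS[c:1]1[n:7][n:9][n:5](-c2ccc(F)cc2)[c:4]1C`. As drawn, from left to right, this step is a 1,3-dipolar cycloaddition of an azide to an alkyne. Partner A is `[N-:7]=[N+:9]=[N:5]c1ccc(F)cc1`, which bears N5, N7 and N9, and partner B is `C[C:4]#[C:1]SC`, which bears C1 and C4.

We read the labels off slowly. N5 carries the fluorophenyl ring, N9 is the middle nitrogen of the chain, and N7 is its free end. On the alkyne, C1 carries the methylthio group and C4 carries the methyl group. N5-C4 and N7-C1 are the two bonds that form. C4-C1 is drawn as a triple bond, and N9-N7 is drawn as a double bond in the azide chain. The product is a five-membered ring of three nitrogens and two carbons, with the fluorophenyl ring on one of those nitrogens.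

The forecaster pictured N5 and N7 closing onto C4 and C1 in a single transition state. The forecaster reasoned that both partners were stable closed-shell species with poorly matched frontier orbitals. It reasoned that two molecules coming together would lose much translational and rotational freedom. The forecaster thought that the methylthio group would donate into the alkyne and make C4 the more nucleophilic end. It argued that N7 would then pair best with C4. It concluded that the drawn pairing of N7 with C1 and N5 with C4 would weaken the polar stabilisation and push the barrier somewhat above that of an aryl azide with an unactivated alkyne. It expected only modest asynchrony, since neither pairing would be strongly favoured. It expected N7-C1 to be a little shorter than N5-C4. Both bonds should stand well short of full bonding, and the saddle point should be central.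

How high is the climb? What follows is free energy (low modes after Grimme, 1 M) at ωB97M-V/def2-TZVP on geometries from B3LYP-D3(BJ)/def2-SVP in the gas phase wherever nothing else is named, with each barrier counted from the separated molecules. On the geometries optimised at B3LYP-D3(BJ)/def2-SVP, the saddle point's and those of the minima on both sides, the barrier in free energy (low modes after Grimme, 1 M) above the separated molecules in the gas phase comes to 27.3 kcal/mol at B3LYP-D3(BJ)/def2-SVP, 35.8 kcal/mol at M06-2X/def2-TZVP, 30.3 kcal/mol at PBE0-D3(BJ)/def2-TZVP, 32.6 kcal/mol at ωB97X-D/6-311+G(d,p) and 32.7 kcal/mol at ωB97M-V/def2-TZVP. The blind forecast of 30.0 kcal/mol for the barrier in free energy (low modes after Grimme, 1 M) above the separated molecules at ωB97M-V/def2-TZVP//B3LYP-D3(BJ)/def2-SVP in the gas phase was 2.7 kcal/mol too low. Over the whole step the calculation gives a reaction energy of -53.0 kcal/mol in free energy (low modes after Grimme, 1 M) between the separate, relaxed molecules of the two sides at ωB97M-V/def2-TZVP//B3LYP-D3(BJ)/def2-SVP in the gas phase.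

What is the electronic barrier made of, once we pull the saddle point apart into its two partners? The 18.6 kcal/mol of electronic energy to distort partner A, the 10.2 kcal/mol of electronic energy to distort partner B and the electronic interaction energy of -14.3 kcal/mol between them add up to the barrier of 14.5 kcal/mol in electronic energy above the separated molecules at B3LYP-D3(BJ)/def2-SVP in the gas phase. Side by side, the electronic distortion energy of partner A at B3LYP-D3(BJ)/def2-SVP in the gas phase, 18.6 kcal/mol, is larger than that of partner B, 10.2 kcal/mol. Turning to the frontier orbitals, the gap from the HOMO of partner B to the LUMO of partner A at B3LYP-D3(BJ)/def2-SVP, 4.6 eV, is smaller than the gap from the HOMO of partner A to the LUMO of partner B at B3LYP-D3(BJ)/def2-SVP, 6.5 eV.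

Now the geometry of the saddle point, which has a single imaginary frequency of 380i cm-1. We write each distance beside its bond on the board. The optimised structure has N5-C4 measuring 2.24 Å at the transition state. The forecast of 2.28 Å for N5-C4 was 0.04 Å too long, which counts as a hit. At the other end of the azide chain we find N7-C1 measuring 2.15 Å. The forecast of 2.15 Å for N7-C1 was exactly right, which counts as a hit. For scale, we write down N5-C4 measuring 1.37 Å at the product end of the path and N7-C1 measuring 1.36 Å.

How much of the bonding change has happened at the saddle point? We need one more convention for that. The charges are IAO charges and the bond orders are of Wiberg's kind, in the IAO basis, at B3LYP-D3(BJ)/def2-SVP. The two forming bonds carry an N5-C4 bond order of 0.25 at the transition state and an N7-C1 bond order of 0.31. The azide chain and the alkyne answer with an N9-N7 bond order of 2.13 and a C4-C1 bond order of 2.38. On the charge passing between the molecules, partner A has taken up 0.03 e of charge at the transition state, and partner B has given up 0.03 e of charge at the transition state. Placing the bonds on their way to the product, N5-C4 has covered 21% of the way to its product bond order at the transition state, and N7-C1 has covered 23% of the way to its product bond order. On average the two forming bonds stand at 22% of their change in bond order, and at the transition state, N7-C1 and N5-C4 are about equally far along. Along the path the bonds change in one stage. The blind forecast that the transition state would be central does not hold: the saddle point is early.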